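Take the drawing first and look at which groups sit on the reacting atoms: `N#Cc1ccc([S@:7](=O)[O:5][CH2:8][CH:4]=[CH2:1])cc1>>N#Cc1ccc([S@@:7](=O)([CH2:1][CH:4]=[CH2:8])=[O:5])cc1`. As drawn, from left to right, this step is a [2,3] rearrangement of an allyl sulfinate to an allyl sulfone. What sits on S7 in the reactant? You count three partners: a benzene ring that bears a cyano group opposite the sulfur, a doubly bonded oxygen, and O5 by a single bond. And what sits on O5? You find the allyl chain, joined through its methylene C8. C8 is bonded to C4, which carries one hydrogen and a double bond to the methylene end C1. Which bonds change between these atoms? C1-S7 forms and C8-O5 breaks. O5-S7 rises to a double bond, C4-C8 rises to a double bond, and C1-C4 drops to a single bond. In the product, S7 has four partners, C1 is the methylene on sulfur, and C8 is the methylene end of the chain. At the saddle point, the reacting atoms form a ring of five atoms: S7, O5, C8, C4 and C1. No structure was relaxed in a solvent model: each such model acts on the gas-phase geometries as they are; the zero of every barrier is the reactant at its lowest located minimum; the barriers told here are electronic energies, all at B3LYP-D3(BJ)/def2-SVP. This step has a barrier of 36.0 kcal/mol in the gas phase and one of 34.3 kcal/mol in a conductor-like polarizable continuum model of toluene, and the shift is -1.7 kcal/mol. With 96 steps of this class counted, this change of medium moves the barrier by -1.7 kcal/mol in the median; -2.4 kcal/mol to -1.4 kcal/mol covers eight of ten steps; this step, itself counted, lies within that span. As for a further step of this class, take 1.7 kcal/mol off the value in the gas phase, and the result estimates that step's barrier in the conductor-like model of toluene, the margin being 0.7 kcal/mol, the farthest that the span runs from its median; that margin is on the change of medium alone. For the step at hand, 36.0 kcal/mol less 1.7 kcal/mol gives 34.3 kcal/mol, the very value computed in the conductor-like model of toluene, to the tenth; with nothing taken off the gap would be 1.7 kcal/mol.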